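`COC(=O)[C:8]1=[C:10](c2ccccc2F)[N:5](C)[C:4](=[O:1])[C:9]1=[O:7]>>COC(=O)[C:8](/[C:10](c1ccccc1F)=[N:5]/C)=[C:9]=[O:7].[C-:4]#[O+:1]`

`COC(=O)[C:8]1=[C:10](c2ccoc2)[N:5](C)[C:4](=[O:1])[C:9]1=[O:7]>>COC(=O)[C:8](/[C:10](c1ccoc1)=[N:5]/C)=[C:9]=[O:7].[C-:4]#[O+:1]`

Each of the two reactions drawn here, read from left to right, is a loss of carbon monoxide from a pyrrole-2,3-dione to an imidoylketene.

One thing separates the two starting materials: the group on C10. The 2-fluorophenyl member carries a benzene ring there, with fluorine on the ring carbon next to the point of attachment. The 3-furyl member carries a furan ring, joined through a ring carbon that has no bond to the furan oxygen. Everything else is shared. Each starting material is built on a five-membered ring of four carbons and one nitrogen. N5 bears a methyl group, C4 and C9 are neighbouring carbonyl carbons, with O1 on C4 and O7 on C9, and C8 bears a methyl ester. C8 and C10 are joined by the ring's carbon-carbon double bond.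

In each member two ring bonds break, N5-C4 and C4-C9, and no new bond forms between atoms that were apart. N5-C10 rises to a double bond, C8-C10 drops to a single bond, C9-C8 rises to a double bond, and C4-O1 rises to a triple bond. The varied group sits on C10, which is no end of a breaking bond but stands next to N5, an end of N5-C4. Each member gives two products. C4 leaves with O1 as carbon monoxide. The other product is an open chain: C10 holds the varied group and the imine link to N5, and C8 holds the ester and the ketene unit of C8, C9 and O7.

The two barriers have one kind of zero: the reactant at its lowest located minimum; every barrier below is an electronic energy in the gas phase; both levels are asked on one set of geometries, optimised at B3LYP-D3(BJ)/def2-SVP; gaps of 1.0 kcal/mol or less are left uncalled.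

At B3LYP-D3(BJ)/def2-SVP, the 2-fluorophenyl member has a barrier of 45.4 kcal/mol and the 3-furyl member one of 48.5 kcal/mol; the 2-fluorophenyl member's is the lower by 3.1 kcal/mol.

At ωB97M-V/def2-TZVP the calculation gives 42.7 kcal/mol for the 2-fluorophenyl member and 44.6 kcal/mol for the 3-furyl member; the 2-fluorophenyl member's is the lower by 1.9 kcal/mol.

Going from B3LYP-D3(BJ)/def2-SVP to ωB97M-V/def2-TZVP, the barrier of the 2-fluorophenyl member moves by -2.7 kcal/mol, that of the 3-furyl member by -3.9 kcal/mol; the gap between the two, counted as the 3-furyl member's barrier less the 2-fluorophenyl member's, changes from +3.1 kcal/mol to +1.9 kcal/mol, by 1.2 kcal/mol.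

Among 202 counted pairs that 139 reactions of the class form, barriers move by 2.7 kcal/mol in the median, gaps by 0.5 kcal/mol, each taken without its sign; in eight of ten pairs the gap moves by 1.0 kcal/mol at most; of the 139 pairs whose gap is called at B3LYP-D3(BJ)/def2-SVP, the order is kept at ωB97M-V/def2-TZVP by 118, turned round by none and too close to call for 21; this pair is among those counted.

Where a further pair of the class comes in, what the gap is at B3LYP-D3(BJ)/def2-SVP serves as the estimate at ωB97M-V/def2-TZVP, and 1.0 kcal/mol is what eight of ten keep within; a single barrier is another matter: its median move, 2.7 kcal/mol, is at least twice the gap's, 0.5 kcal/mol; how true either level is lies outside these numbers.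

For this pair the gap's move is 1.2 kcal/mol: beyond the 1.0 kcal/mol of eight in ten; the 2-fluorophenyl member has the lower barrier at B3LYP-D3(BJ)/def2-SVP and at ωB97M-V/def2-TZVP alike: the order holds.

How often such an estimate holds was counted on some computed cases of the class; for further cases it may hold less often.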